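`O=[C:2]=[CH:6]F.COC[CH:4]=[O:3]>>COC[C@H:4]1[C@@H:6](F)[C:2](=O)[O:3]1`

`C[CH:6]=[C:2]=O.COC[CH:4]=[O:3]>>COC[C@H:4]1[C@@H:6](C)[C:2](=O)[O:3]1`

As drawn, from left to right, either reaction is a [2+2] cycloaddition of a ketene with a carbonyl compound to a beta-lactone.

The single change between the two structures is the group on C6 of the ketene: the fluoro member has a fluorine atom there, the methyl member a methyl group. C6 also bears one hydrogen and is double-bonded to C2, which in turn is double-bonded to the ketene oxygen. The partner in both members is methoxyacetaldehyde, whose carbonyl carbon C4 is double-bonded to O3 and carries a methoxymethyl group. In both reactions, C6-C4 forms and C2-O3 forms. C6-C2 and C4-O3 each drop to a single bond, and no bond breaks. The changed group sits directly on a reacting atom: C6 gains the bond to C4. Each product is a beta-lactone with a four-membered ring of one oxygen and three carbons. In it, C2 is the carbonyl carbon, C4 bears the methoxymethyl group, and C6 keeps the fluorine atom or the methyl group.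

The numbers compared are electronic energies in the gas phase; two barriers that lie 1.0 kcal/mol or less apart count as too close to call; no structure is optimised anew for either level: the geometries are those of B3LYP-D3(BJ)/def2-SVP; either member's barrier starts from the separated molecules.

For the fluoro member the barrier at B3LYP-D3(BJ)/def2-SVP is 7.8 kcal/mol, for the methyl member it is 19.1 kcal/mol, a gap of 11.3 kcal/mol with the fluoro member as the lower.

The barriers at B3LYP-D3(BJ)/def2-TZVP are 10.6 kcal/mol for the fluoro member and 22.1 kcal/mol for the methyl member: the two lie 11.5 kcal/mol apart, and the fluoro member has the lower barrier.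

With the change of level the fluoro member's barrier moves by +2.8 kcal/mol and the methyl member's by +3.0 kcal/mol; the gap between the two, counted as the methyl member's barrier less the fluoro member's, changes from +11.3 kcal/mol to +11.5 kcal/mol, by 0.2 kcal/mol.

Among 461 counted pairs that 357 reactions of the class form, by size, the median move is 2.8 kcal/mol for a barrier and 0.4 kcal/mol for a gap, and eight gaps of ten move by 0.8 kcal/mol or less; among the 338 pairs with a called gap at B3LYP-D3(BJ)/def2-SVP the order is the same at B3LYP-D3(BJ)/def2-TZVP for 323, the other way round for none and too close to call for 15; the count takes in this pair too.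

With a further pair of the class in view, carry the gap over from B3LYP-D3(BJ)/def2-SVP to B3LYP-D3(BJ)/def2-TZVP unchanged and allow 0.8 kcal/mol, which covers eight cases of ten; a single barrier is another matter: its median move, 2.8 kcal/mol, is at least twice the gap's, 0.4 kcal/mol; the 0.8 kcal/mol comes from the spread of the gaps' moves and says nothing of the error of either level.

With 0.2 kcal/mol, the move of this pair's gap lies within the allowance of 0.8 kcal/mol; the order of the two holds, with the fluoro member the lower at B3LYP-D3(BJ)/def2-SVP as at B3LYP-D3(BJ)/def2-TZVP.

How often such an estimate holds was counted on some computed cases of the class; for further cases it may hold less often.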